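`FC(F)(F)[C:4]#[N+:6][CH-:1][C:10]1=[C:2]([CH3:5])CCCC1>>FC(F)(F)/[CH:4]=[N:6]/[CH:1]=[C:10]1/CCCC[C:2]1=[CH2:5]`

`CC[C:4]#[N+:6][CH-:1][C:10]1=[C:2]([CH3:5])CCCC1>>CC/[CH:4]=[N:6]/[CH:1]=[C:10]1/CCCC[C:2]1=[CH2:5]`

Read from left to right, both reactions drawn here are of one class: each is a [1,6] shift of hydrogen from a methyl group, cis to the dipole on the far carbon of the vinyl group, to the nitrile carbon of a C-vinyl nitrile ylide, giving a 2-azatriene.

The single change between the two structures: the trifluoromethyl member has a trifluoromethyl group on C4, where the ethyl member has an ethyl group. The rest of the drawing is identical, so one description covers both. Each reactant is a neutral molecule drawn with separated formal charges: C4 is triply bonded to N6, which carries the positive charge, and N6 is bonded to C1, which carries the negative charge. C1 is attached to C10, a carbon of a six-membered ring. C10 is double bonded to the adjacent ring carbon C2, and C2 carries the methyl group C5, with H5 as one of its hydrogens. In both members, H5-C4 forms and H5-C5 breaks. C5-C2 rises to a double bond, C10-C1 rises to a double bond, and C2-C10 drops to a single bond. The changed group sits directly on C4, an atom that gains a bond. In each product, C4 holds the former H5 and the varied group and is double bonded to N6, while C5 is a methylene end on the intact six-membered ring.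

The two barriers have the same kind of zero: the reactant at its lowest located minimum; all barriers here are electronic energies in the gas phase; each structure is the one optimised at B3LYP-D3(BJ)/def2-SVP, whatever the level of its energy; a gap is called only where it is larger than 1.0 kcal/mol.

At B3LYP-D3(BJ)/def2-SVP the calculation gives 14.8 kcal/mol for the trifluoromethyl member and 13.9 kcal/mol for the ethyl member: the two lie 0.9 kcal/mol apart, too close to call.

At B3LYP-D3(BJ)/def2-TZVP one finds a barrier of 16.7 kcal/mol for the trifluoromethyl member and of 15.3 kcal/mol for the ethyl member; the ethyl member's is the lower by 1.4 kcal/mol.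

With the change of level the trifluoromethyl member's barrier moves by +1.9 kcal/mol and the ethyl member's by +1.4 kcal/mol; with its sign, as the ethyl member's barrier less the trifluoromethyl member's, the gap reads -0.9 kcal/mol and then -1.4 kcal/mol: a move of 0.5 kcal/mol.

Among 123 counted pairs that 113 reactions of the class form, 1.3 kcal/mol is the median size of a barrier's move and 0.3 kcal/mol that of a gap's; eight of ten gaps move by 0.6 kcal/mol or less; 40 of the pairs have a gap that is called at B3LYP-D3(BJ)/def2-SVP: at B3LYP-D3(BJ)/def2-TZVP the order is kept in 31 of these, turned round in none and too close to call in 9; the class's count takes in this pair too.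

For a further pair of this class, the gap at B3LYP-D3(BJ)/def2-TZVP is estimated as the gap at B3LYP-D3(BJ)/def2-SVP, plus or minus 0.6 kcal/mol in eight cases of ten; a barrier by itself moves by 1.3 kcal/mol in the median, at least twice as far as a gap (0.3 kcal/mol); how true either level is lies outside these numbers.

With 0.5 kcal/mol, the move of this pair's gap lies within the allowance of 0.6 kcal/mol; and an order that cannot be called at B3LYP-D3(BJ)/def2-SVP is called at B3LYP-D3(BJ)/def2-TZVP: the lower barrier is the ethyl member's.

How often such an estimate holds was counted on some computed cases of the class; for further cases it may hold less often.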